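Two bonds have to be broken in `C[Si](C)(C)OC[C@:6]1([Cl:2])[N:7]=[N:5]1>>C[Si](C)(C)OC[C:6][Cl:2].[N:7]#[N:5]`, C6-N7 and C6-N5, and none has to be made between atoms that stand apart in the reactant. The step drawn here, read from left to right, is a loss of dinitrogen from a diazirine to a carbene. One molecule stands on the left of the arrow and two stand on the right. The reactant contains a three-membered ring of one carbon and two nitrogen atoms, with a double bond between the two nitrogens. The ring carbon is C6, and the ring nitrogens are N7 and N5. Neither nitrogen carries a substituent. Outside the ring, C6 bears the chlorine atom Cl2 and a methylene carbon. This methylene carbon is bonded to an oxygen atom, and the oxygen to a silicon atom with three methyl groups, making the side chain a trimethylsilyl ether. None of the atoms of this chain carries a label, and its bonds are drawn the same way on both sides of the arrow. No atom has a formal charge in any of the three structures as drawn. C6 is the atom shared by the two bonds that break, with N7 and N5 at their other ends. C6-Cl2 is drawn as a single bond on both sides. The new molecule on the right is dinitrogen, in which N7 and N5 are joined by a triple bond. The ring is gone from the carbene, where C6 now has two neighbours, Cl2 and the methylene carbon. Barriers from the reactant at its lowest located minimum, in electronic energy, in the gas phase, on geometries optimised at B3LYP-D3(BJ)/def2-SVP. Between M06-2X/def2-TZVP and ωB97M-V/def2-TZVP this step's barrier moves by -2.4 kcal/mol: from 35.8 kcal/mol to 33.4 kcal/mol. The class's own record, 56 steps computed alike: a median move of -2.1 kcal/mol, eight of ten from -2.4 kcal/mol to -1.8 kcal/mol: this step lies at the lower edge of that span. What to allow for on a next step of this class computed alike: 0.3 kcal/mol around the barrier at M06-2X/def2-TZVP with the class's median added, as in eight of ten or more of these steps. For this step the sum is 33.7 kcal/mol and the barrier at ωB97M-V/def2-TZVP 33.4 kcal/mol: 0.3 kcal/mol apart, within the allowance; without the median added the miss is 2.4 kcal/mol; this step is itself among the 56 steps counted.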